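`Fc1ccccc1/[N:6]=[CH:3]/[O:9][c:8]1ccccc1>>Fc1ccccc1[N:6]([CH:3]=[O:9])[c:8]1ccccc1`

`c1cc[c:8]([O:9]/[CH:3]=[N:6]/C2OCCO2)cc1>>c1cc[c:8]([N:6](C2OCCO2)[CH:3]=[O:9])cc1`

Taken from left to right as drawn, the one reaction is a Chapman rearrangement and so is the other.

The 2-fluorophenyl member and the 1,3-dioxolan-2-yl member share one reacting unit. On the left-hand side of each, the ring carbon C8 of a phenyl ring is bonded to O9, O9 is bonded to C3, C3 carries one hydrogen and is joined by a double bond to N6, and N6 carries one substituent. The left-hand side of the 2-fluorophenyl member is a phenyl formimidate with a 2-fluorophenyl group on N6, and that of the 1,3-dioxolan-2-yl member is a phenyl formimidate with a 1,3-dioxolan-2-yl group on N6. The right-hand side of each is a formamide in which N6 bears the phenyl ring and the formyl carbon C3. In both members C8-N6 forms and C8-O9 breaks. O9-C3 rises to a double bond, and C3-N6 drops to a single bond. The one group that is changed is the substituent on N6. It stands on N6 on both sides, directly on an atom whose bonds change; it is next to C3 on both sides and next to C8 on the right-hand side. In the 2-fluorophenyl member a ring carbon is bonded to N6, and the fluorine stands on the neighbouring ring carbon, three bonds from N6. In the 1,3-dioxolan-2-yl member the carbon bonded to N6 lies between the two oxygen atoms of a five-membered ring, and each of these oxygen atoms is two bonds from N6.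

One definition serves both members: right-hand side less left-hand side, taken between the reactant and the product, each at its lowest located minimum; which member has the lower, that is the more negative, reaction energy is said only for differences above 1.0 kcal/mol; what is compared throughout is the electronic reaction energy at B3LYP-D3(BJ)/def2-SVP; the structures of reactants and products were optimised once, in the gas phase, and both media use them. In the gas phase, -17.3 kcal/mol is computed as the reaction energy of the 2-fluorophenyl member, -20.9 kcal/mol as that of the 1,3-dioxolan-2-yl member; the two differ by 3.6 kcal/mol, with the 1,3-dioxolan-2-yl member the lower. In a conductor-like polarizable continuum model of toluene the reaction energy of the 2-fluorophenyl member is -18.4 kcal/mol and that of the 1,3-dioxolan-2-yl member -21.9 kcal/mol, so that the 1,3-dioxolan-2-yl member lies 3.5 kcal/mol lower. The difference, the 1,3-dioxolan-2-yl member's reaction energy less the 2-fluorophenyl member's, is what a formal exchange would cost or give: the 1,3-dioxolan-2-yl member's reaction forwards together with the 2-fluorophenyl member's backwards. The 2-fluorophenyl member's reaction energy shifts by -1.1 kcal/mol between the gas phase and the conductor-like model of toluene; the 1,3-dioxolan-2-yl member's shifts by -1.0 kcal/mol: the difference goes from -3.6 kcal/mol to -3.5 kcal/mol, a change of 0.1 kcal/mol. From 132 reactions of this class 178 pairs were formed and counted: a reaction energy shifts by 0.7 kcal/mol in the median, a difference by 0.2 kcal/mol (sizes only); eight in ten differences change by 0.5 kcal/mol at most; ranking is possible in the gas phase for 67 pairs: in the conductor-like model of toluene the ranking comes out the same in 53, opposite in none, too close to call in 14; that count includes this pair. If a further pair from the class is to be judged, take the difference in the conductor-like model of toluene to be its value in the gas phase: within 0.5 kcal/mol of that value eight times out of ten; the ranking is kept in 53 of 67 ranked pairs; the 0.2 kcal/mol of a difference compares with 0.7 kcal/mol for a reaction energy on its own: at least double; what is measured is the change of medium, not the error of the continuum model. In this pair the difference changes by 0.1 kcal/mol, within the rule's 0.5 kcal/mol; and the 1,3-dioxolan-2-yl member keeps the lower reaction energy from the gas phase to the conductor-like model of toluene.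

How often such an estimate holds was counted on some computed cases of the class; for further cases it may hold less often.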